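Which bonds have to be made and broken in `COC(=O)[C:1]#[N+:9][N-:6]C.Fc1ccc([C:4]#[CH:8])cc1>>COC(=O)[c:1]1[n:9][n:6](C)[cH:8][c:4]1-c1ccc(F)cc1`?

The step drawn here, read from left to right, is a 1,3-dipolar cycloaddition of a nitrile imine to an alkyne.

Two bonds have to be made, C1-C4 and N6-C8, and the drawing breaks none outright. The left side holds two molecules. The nitrile imine is a chain of three heavy atoms, C1, N9 and N6, with a triple bond C1-N9, a positive formal charge on N9 and a negative formal charge on N6. C1 carries the methyl ester group, and N6 carries a methyl group. The alkyne is a terminal one: C4 and C8 share a triple bond, C4 carries the fluorophenyl ring, with its fluorine para to the alkyne, and C8 carries a hydrogen.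

The right side holds one molecule, a methyl ester of a pyrazole. The pyrazole is a five-membered ring with two adjacent nitrogens. The new bond C1-C4 joins the ester-bearing carbon of the nitrile imine to the aryl-bearing carbon of the alkyne, and the new bond N6-C8 joins the methylated nitrogen to the terminal carbon, the one with the hydrogen. In the drawing with localised bonds, C1-N9 is a double bond on the right side, and C4-C8 is a double bond too. The formal charges on N9 and N6 are gone on the right side.

The level is B3LYP-D3(BJ)/def2-SVP in the gas phase, for geometries and harmonic frequencies too; a reaction energy here is the product side's energy less the reactant side's, taken between the separate, relaxed molecules of the two sides; the class is one in which two molecules become one. In electronic energy the reaction energy is -111.3 kcal/mol, with zero-point energy -105.7 kcal/mol: this step's correction comes to +5.6 kcal/mol. Every vibration keeps some energy even at absolute zero, its zero-point energy; two molecules end as one, so free motion has turned into further vibrations, and the product side holds more zero-point energy. Class aside, over 22,029 computed steps in which two molecules become one, none larger than 28 non-hydrogen atoms, the corrections have their median at +4.5 kcal/mol; +3.4 kcal/mol to +5.6 kcal/mol holds four in five; so a step of no known class is estimated by its electronic reaction energy plus 4.5 kcal/mol, with 1.1 kcal/mol as the margin. That margin comes from the classes counted, most of them cycloadditions, and holds less often outside them. Within the class, over 384 counted steps, the correction has its median at +5.8 kcal/mol; +5.3 kcal/mol to +7.0 kcal/mol holds four of five; this step lies inside that range. The class's rule gives a further step's reaction energy with zero-point energy as its electronic reaction energy plus 5.8 kcal/mol, give or take 1.2 kcal/mol, that range's farthest reach from its median; both margins are on the correction between the two kinds of energy, neither on the level's own error. Worked on this step, the rule by the count of molecules gives -106.8 kcal/mol; computed: -105.7 kcal/mol; 1.1 kcal/mol apart, inside the count's margin of 1.1 kcal/mol. The class's rule yields -111.3 kcal/mol plus 5.8 kcal/mol, that is -105.5 kcal/mol, and leaves 0.2 kcal/mol to the computed -105.7 kcal/mol: inside the class's margin of 1.2 kcal/mol; the nearer estimate is the class's.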